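`C1CC1[NH2+:8][BH3-:4].CC(C)[N:6]=[CH2:7]`

Groups on the reacting atoms as drawn: N8 carries a cyclopropyl group, N6 an isopropyl group, and the whole reaction is `C1CC1[NH2+:8][BH3-:4].CC(C)[N:6]=[CH2:7]>>C1CC1[NH:8][BH2:4].CC(C)[NH:6][CH3:7]`. The step drawn here, read from left to right, is a transfer of two hydrogens from an amine borane to an imine. In `[BH3-:4][NH2+:8]C1CC1`, N8 also holds two hydrogens, H8 among them, and is bonded to B4, with a formal plus charge on N8 and a formal minus charge on B4. B4 holds three hydrogens, one of them H4. In `[CH2:7]=[N:6]C(C)C`, N6 is doubly bonded to C7, a methylene end with two hydrogens, and N6 has no hydrogen of its own. Two bonds break and two form. H8 passes from N8 to N6: H8-N8 breaks and H8-N6 forms. H4 passes from B4 to C7: B4-H4 breaks and H4-C7 forms. C7-N6 drops to a single bond. In `[BH2:4][NH:8]C1CC1`, N8 has one hydrogen, B4 has two, and neither atom bears a formal charge. In `[CH3:7][NH:6]C(C)C`, C7 is a methyl carbon on N6, and N6 holds the former H8 beside the isopropyl group. One level serves throughout, B3LYP-D3(BJ)/def2-SVP, and the energies are electronic; each barrier stands above the separated molecules; the geometries are those optimised in the gas phase, and a solvent model enters by single-point energies on them. This step has a barrier of 4.7 kcal/mol in the gas phase and one of 8.8 kcal/mol in a conductor-like polarizable continuum model of toluene; the shift with the change of medium is +4.1 kcal/mol. Looking at all 117 counted steps of this class, the median shift of the barrier is +5.2 kcal/mol; eight of ten lie between +3.7 kcal/mol and +6.1 kcal/mol; this step, itself counted, lies within that span. With a further step of the class in view, to get the barrier in the conductor-like model of toluene, add 5.2 kcal/mol to the one in the gas phase, plus or minus 1.5 kcal/mol (so far does the span reach from its median); the margin is on the shift alone, not on how true the continuum model is. This step's barrier by the rule is 4.7 kcal/mol plus 5.2 kcal/mol, which is 9.9 kcal/mol, beside 8.8 kcal/mol computed in the conductor-like model of toluene; the gap, 1.1 kcal/mol, lies inside the margin; with nothing added the gap would be 4.1 kcal/mol. B3LYP-D3(BJ)/def2-SVP puts this step's gas-phase barrier too low: on the same geometries ωB97M-V/def2-TZVP gives 13.1 kcal/mol.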